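Right, everybody, eyes on the two molecules, and take the labels in turn. In `C/[CH:6]=[S+:1]/[O-:7]` you see C6 carrying a methyl group and one hydrogen, and C6 is doubly bonded to S1. S1 is bonded in turn to O7; S1 bears the formal positive charge and O7 the formal negative one. In `FC(F)[C:3]1=[CH:8]CCCC1` you have a six-membered ring with a double bond between C3 and C8, and four methylene units complete that ring. C3 carries the difluoromethyl group, and C8 carries one hydrogen. You can see that the two ends of that double bond are different: one has the group, the other a hydrogen.

Here is the whole step as drawn: `C/[CH:6]=[S+:1]/[O-:7].FC(F)[C:3]1=[CH:8]CCCC1>>C[C@@H:6]1[S:1][O:7][C@@:3]2(C(F)F)CCCC[C@@H:8]12`.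

The step drawn here, read from left to right, is a 1,3-dipolar cycloaddition of a sulfine (a thiocarbonyl oxide) to an alkene.

What can you read off the right-hand side? C6 is bonded to C8 and O7 to C3, so two bonds form, C6-C8 and O7-C3, and a new ring of five atoms closes: C6, S1, O7, C3 and C8. That ring shares C3 and C8 with the six-membered ring. The difluoromethyl group stays on C3, and the methyl group stays on C6. C6-S1 drops to a single bond, and so does C8-C3.

Does all this happen in one go, or is there an intermediate on the way? The path has a single stage.

You need two conventions now, for all that comes. The level is B3LYP-D3(BJ)/def2-SVP in the gas phase and the energies are given in electronic energy, unless something else is named; a barrier is counted from the complex of the two partners. Bond orders are Wiberg bond orders in the IAO basis.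

Put your finger on C6 and C8, and on O7 and C3. 25% into the stretch of the path in which the bonds change, the electronic energy at B3LYP-D3(BJ)/def2-SVP in the gas phase stands at 13.0 kcal/mol above the complex of the two partners; C6-C8 is 2.40 Å long (bond order 0.19), O7-C3 is 2.39 Å long (0.13).

Where does the transition state lie? The transition state comes at 43% of the stretch of the path in which the bonds change. Is that early or late? Judged by how far the bond changes have come, the transition state is early. And how high is it? The calculation gives a 15.9 kcal/mol barrier in electronic energy above the complex of the two partners at B3LYP-D3(BJ)/def2-SVP in the gas phase. Beside it stands a 24.2 kcal/mol barrier in electronic energy above the complex of the two partners at ωB97M-V/def2-TZVP//B3LYP-D3(BJ)/def2-SVP in the gas phase.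

Do C6-C8 and O7-C3 change together or one after the other? C6-C8 reaches half of its change at 48% of the stretch of the path in which the bonds change, and O7-C3 reaches half of its change at 61% of that stretch.

Look again at C6 and C8, and at O7 and C3. 49% into the stretch of the path in which the bonds change, the electronic energy at B3LYP-D3(BJ)/def2-SVP in the gas phase stands at 15.4 kcal/mol above the complex of the two partners; C6-C8 is 2.08 Å long (bond order 0.52), O7-C3 is 2.17 Å long (0.34). At 49% of that stretch the path is not yet at its end: the energy there lies 51.3 kcal/mol above the minimum at the product end of the path. For the step you have a reaction energy of -35.9 kcal/mol in electronic energy between the minima at the two ends of the path at B3LYP-D3(BJ)/def2-SVP in the gas phase. A basis as small as def2-SVP describes oxidised sulfur poorly. B3LYP-D3(BJ)/def2-SVP puts this step's reaction energy too low: on the same geometries ωB97M-V/def2-TZVP gives -29.6 kcal/mol.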